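In `CC[S@@:4](=O)c1ncco1.C[C:6](=[O:3])[O:9][OH:8]>>CC[S@@:4](=O)(c1ncco1)=[O:8].C[C:6]([OH:3])=[O:9]`, S4-O8 and H8-O3 form, while O8-H8 and O8-O9 break. The step drawn here, read from left to right, is an oxidation of a sulfoxide to a sulfone by a peracid. As drawn, S4 carries an ethyl group, a doubly bonded oxygen and a carbon of the five-membered ring, and O8 joins it as a second doubly bonded oxygen. In the peracid, O8 is the end oxygen of the peroxy unit and holds H8; O9 links O8 to C6, and O3 is the doubly bonded oxygen on C6. On the product side the former H8 stands on O3, C6-O3 drops to a single bond and O9-C6 rises to a double bond.

The saddle point and the minima on both sides of it were optimised at B3LYP-D3(BJ)/def2-SVP, and every other level in this discussion is a single point on those geometries. How high is the barrier to this step, and how large is the reaction energy? How far do the two numbers differ from one level to the next?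

Barriers are counted from the separated molecules; unless something else is named they are given in electronic energy, in the gas phase, at B3LYP-D3(BJ)/def2-SVP. The calculation gives a barrier in electronic energy above the separated molecules at B3LYP-D3(BJ)/def2-SVP in the gas phase that comes to 10.0 kcal/mol. For the step as a whole it yields a -50.2 kcal/mol reaction energy in electronic energy between the separate, relaxed molecules of the two sides at B3LYP-D3(BJ)/def2-SVP in the gas phase.

Now the basis set changes and the dispersion term stays. The result for the saddle point is a barrier in electronic energy above the separated molecules at B3LYP-D3(BJ)/6-31G(d)//B3LYP-D3(BJ)/def2-SVP in the gas phase that comes to 9.1 kcal/mol. Beside it stands a -52.3 kcal/mol reaction energy in electronic energy between the separate, relaxed molecules of the two sides at B3LYP-D3(BJ)/6-31G(d)//B3LYP-D3(BJ)/def2-SVP in the gas phase. Set against B3LYP-D3(BJ)/def2-SVP, B3LYP-D3(BJ)/6-31G(d)//B3LYP-D3(BJ)/def2-SVP moves the barrier, counted from the separated molecules, by 0.9 kcal/mol, which counts as about the same, both in electronic energy in the gas phase.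

The dispersion term then comes off, with the basis set kept. This single point provides a barrier in electronic energy above the separated molecules at B3LYP/6-31G(d)//B3LYP-D3(BJ)/def2-SVP in the gas phase that comes to 13.4 kcal/mol. The two sides of the step are separated by a -51.4 kcal/mol reaction energy in electronic energy between the separate, relaxed molecules of the two sides at B3LYP/6-31G(d)//B3LYP-D3(BJ)/def2-SVP in the gas phase. Set against B3LYP-D3(BJ)/def2-SVP, B3LYP/6-31G(d)//B3LYP-D3(BJ)/def2-SVP raises the barrier, counted from the separated molecules, by 3.4 kcal/mol, both in electronic energy in the gas phase.

Three levels remain, and they share one basis set. The first of them delivers a barrier in electronic energy above the separated molecules at M06-2X/def2-TZVP//B3LYP-D3(BJ)/def2-SVP in the gas phase that comes to 25.5 kcal/mol. Its counterpart for the whole step is a -66.7 kcal/mol reaction energy in electronic energy between the separate, relaxed molecules of the two sides at M06-2X/def2-TZVP//B3LYP-D3(BJ)/def2-SVP in the gas phase. Set against B3LYP-D3(BJ)/def2-SVP, M06-2X/def2-TZVP//B3LYP-D3(BJ)/def2-SVP raises the barrier, counted from the separated molecules, by 15.5 kcal/mol, both in electronic energy in the gas phase.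

The second of the three provides a barrier in electronic energy above the separated molecules at ωB97X-D/def2-TZVP//B3LYP-D3(BJ)/def2-SVP in the gas phase that comes to 21.0 kcal/mol. For the two sides of the step there is a -69.3 kcal/mol reaction energy in electronic energy between the separate, relaxed molecules of the two sides at ωB97X-D/def2-TZVP//B3LYP-D3(BJ)/def2-SVP in the gas phase. Set against B3LYP-D3(BJ)/def2-SVP, ωB97X-D/def2-TZVP//B3LYP-D3(BJ)/def2-SVP raises the barrier, counted from the separated molecules, by 11.0 kcal/mol, both in electronic energy in the gas phase.

The third single point brings a barrier in electronic energy above the separated molecules at ωB97M-V/def2-TZVP//B3LYP-D3(BJ)/def2-SVP in the gas phase that comes to 21.7 kcal/mol. Alongside it the calculation places a -67.7 kcal/mol reaction energy in electronic energy between the separate, relaxed molecules of the two sides at ωB97M-V/def2-TZVP//B3LYP-D3(BJ)/def2-SVP in the gas phase. Set against B3LYP-D3(BJ)/def2-SVP, ωB97M-V/def2-TZVP//B3LYP-D3(BJ)/def2-SVP raises the barrier, counted from the separated molecules, by 11.7 kcal/mol, both in electronic energy in the gas phase.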